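Start at the reactant end of the path, where every bond still stands as drawn in the reactant. The whole step, with labels: `F/[CH:2]=[CH:3]/[CH2:7][B:6](Cl)Cl>>F[C@H:2]([CH:3]=[CH2:7])[B:6](Cl)Cl`. As drawn, from left to right, this step is a 1,3-borotropic shift of an allylboron compound.

Reactant: `F/[CH:2]=[CH:3]/[CH2:7][B:6](Cl)Cl` is a chain of three carbons, C2, C3 and C7, with fluorine at one end and boron at the other. C2 carries the fluorine and one hydrogen, and it is double-bonded to C3. C3 carries one hydrogen and is singly bonded to C7, a methylene carbon. C7 is bonded to B6, and B6 carries two chlorines. Boron has three neighbours here, and no atom bears a formal charge. As drawn, the fluorine and C7 stand trans across the C3-C2 double bond.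

Product: `[CH2:7]=[CH:3][C@@H:2](F)[B:6](Cl)Cl` has the same three carbons, but fluorine and boron now both stand on C2. C2 carries four different groups: fluorine, hydrogen, B6 and C3. It is a stereocentre, drawn with one configuration. C3 and C7 make up a vinyl group, and C7 is its terminal methylene. Boron again has three neighbours, C2 and the two chlorines, and again no atom bears a formal charge.

Bond by bond: B6-C2 forms and B6-C7 breaks. C3-C2 drops to a single bond, and C7-C3 rises to a double bond. As drawn, then, one bond to boron forms, one bond to boron breaks, and the double bond moves one position along the chain.

The fluorine stays on C2, the chlorines stay on B6, and every hydrogen stays on its carbon. The reacting atoms therefore carry the following: C2, the carbon that receives boron, bears fluorine and hydrogen; B6, the atom that moves, bears two chlorines; C3, the middle carbon, bears one hydrogen; C7, the carbon that boron leaves, bears two hydrogens.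

Energies are electronic, at B3LYP-D3(BJ)/def2-SVP in the gas phase, counted from the minimum at the reactant end of the path; how far a bond has come means the share made of its change in Wiberg bond order between the path's two ends. This step's barrier is 29.5 kcal/mol and its reaction energy +5.4 kcal/mol. The saddle point has B6-C2 at 1.75 Å (bond order 0.64) and B6-C7 at 1.87 Å (bond order 0.55). On the mean the two forming and breaking bonds have come 56% of their way at the saddle point; the 155 steps of its class computed alike show a median of 54%, eight of ten between 50% and 59%: this step lies inside that span. Halved at the median of their reaction energies, +4.5 kcal/mol, these steps show a median of 53% at the saddle points of the less uphill half and of 54% in the other half: within a point of each other: in this class the two halves do not part; this step is of the more uphill half. Taken class by class, 167 classes computed alike: the classes' saddle points lie at a median of 26% in the third with the most downhill median reaction energies (-107.9 kcal/mol to -35.0 kcal/mol), 39% in the middle third, 51% in the third at the uphill end (-7.8 kcal/mol to +38.4 kcal/mol); this step's class, at +4.5 kcal/mol, belongs to the last third; for related steps textbooks know this direction, the more downhill the earlier the saddle point, as the Hammond postulate. On a next step of this step's class allow for 5 points to either side of the class's median: eight of ten or more of its steps lie within that.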